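In `[H]/N=C(/C)[NH:6][O:5][CH2:7]C>>[H]/N=C(/C)[N@H+:6]([O-:5])[CH2:7]C`, C7-N6 forms and C7-O5 breaks. A carbon-nitrogen bond forms and a carbon-oxygen bond breaks: this step and the other members of its class, steps that start from one molecule, taken from two public data sets and computed anew, share this pattern of bonds. Membership goes by the changing bonds and by which of them share an atom, not by what else the molecule bears; the largest member has 10 non-hydrogen atoms.

What is the starting molecule? In `[H]/N=C(/C)[NH:6][O:5][CH2:7]C` the amidine carbon bears a methyl group, an imine nitrogen with its hydrogen, and N6. Every atom in this open chain is neutral as drawn.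

What sits at the reacting atoms? N6 carries one hydrogen, the amidine carbon and O5. O5 has two neighbours, N6 and C7, and is neutral. C7 is the methylene end of an ethyl group: it bears two hydrogens and a methyl group, and its fourth bond goes to O5.

How far apart are the two ends of the change? O5 and N6 are directly bonded neighbours, and C7 changes partner between these two adjacent atoms.

What is new in the product? In `[H]/N=C(/C)[N@H+:6]([O-:5])[CH2:7]C` the new bond is C7-N6, and the ethyl group stands on N6. N6 now has four substituents, the hydrogen, the amidine carbon, O5 and the ethyl group, and it bears a formal positive charge. O5 has N6 as its sole neighbour and bears a formal negative charge.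

Both barriers are electronic energies in the gas phase, counted from the minimum at the reactant end of the path, on geometries from B3LYP-D3(BJ)/def2-SVP.

-2.5 kcal/mol: by so much this step's barrier moves from M06-2X/def2-TZVP, 80.2 kcal/mol, to ωB97M-V/def2-TZVP, 77.7 kcal/mol. Its class, 120 steps computed alike, has a median of -2.3 kcal/mol for that change, with eight of ten from -3.1 kcal/mol to -0.2 kcal/mol: this step lies inside that span. What carries over to a next step computed alike is the barrier at M06-2X/def2-TZVP plus the class's median, with an allowance of 2.1 kcal/mol, as an estimate of the barrier at ωB97M-V/def2-TZVP: it held in eight of ten or more of these steps. With nothing added this step's barriers at M06-2X/def2-TZVP and at ωB97M-V/def2-TZVP lie 2.5 kcal/mol apart; with the median added the sum reads 77.9 kcal/mol and misses by 0.2 kcal/mol: within the allowance. The 120 steps counted include this step.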